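How high is the barrier for joining these two molecules, and how much does that figure differ from one surrounding to the next?

The ring of atoms in which the bonds change is the place to start, and the reaction as drawn lets you find it: `CCC/[C:7](C)=[S+:4]/[O-:1].C[C:6]#[C:2]C(F)(F)F>>CCC[C@:7]1(C)[S:4][O:1][C:6](C)=[C:2]1C(F)(F)F`. At the transition state that ring holds five atoms: C7, S4, O1, C6 and C2.

Walk round it slowly. Take the left-hand molecule, `CCC/[C:7](C)=[S+:4]/[O-:1]`. C7 carries a methyl group and a propyl chain, and it is double-bonded to S4. S4 bears a formal positive charge and is singly bonded to O1, which bears a formal negative charge. So C7, S4 and O1 stand in a row, with a carbon at one end and an oxygen at the other.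

The right-hand molecule, `C[C:6]#[C:2]C(F)(F)F`, supplies the remaining two atoms. C6 and C2 are joined by a triple bond; C6 carries a methyl group and C2 carries the trifluoromethyl group.

Now join the ends of the row to the two carbons. Two bonds form: C7-C2 and O1-C6. Mind which end goes where: the carbon bearing the trifluoromethyl group ends up bonded to C7, and the carbon bearing the methyl group ends up bonded to O1. C7-S4 drops to a single bond. C2-C6 drops to a double bond.

Look at the drawn product, `CCC[C@:7]1(C)[S:4][O:1][C:6](C)=[C:2]1C(F)(F)F`. The formal charges on S4 and O1 are gone, and these two atoms remain bonded to each other. Its five-membered ring runs from C7 to S4, O1, C6, C2 and back to C7. C7 now carries four different groups and is a stereocentre, drawn as one configuration.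

No structure was relaxed in a solvent: each number there rests on single points at the gas-phase geometries and is set against the gas phase; energies are electronic, at B3LYP-D3(BJ)/def2-SVP, the barrier counted from the complex of the two partners; 0.5 kcal/mol or less counts as about the same.

For the saddle point of this step, the calculation finds a barrier of 20.7 kcal/mol in the gas phase.

Acetonitrile raises the barrier by 0.7 kcal/mol in the conductor-like model and raises it by 0.5 kcal/mol in SMD: the second counts as about the same as in the gas phase.

The propyl chain and the methyl group on C7 stay attached to it throughout the step.

Toluene raises the barrier by 0.3 kcal/mol in the conductor-like model and raises it by 0.3 kcal/mol in SMD: both count as about the same as in the gas phase.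

The trifluoromethyl group stays on C2 throughout the step, and the methyl group stays on C6.

In the conductor-like model the barrier comes out about the same in acetonitrile and in toluene: 0.4 kcal/mol apart.

By charge is meant the IAO charge.

The labelled atoms are C7, S4 and O1 of the left-hand molecule and C6 and C2 of the right-hand one, and at them the bonds C7-C2 and O1-C6 form, C7-S4 drops to a single bond and C2-C6 drops to a double bond.

At the transition state the labelled atoms bear 0.31 e less charge, signs aside, than at the reactant end of the path.

In every 100 steps computed alike whose labelled atoms bear over 0.10 e less charge, signs aside, at the transition state, acetonitrile in the conductor-like model lowers the barrier in 31, raises it in 31 and leaves it about the same in 38: this step belongs to the 31 with the higher barrier; in SMD acetonitrile leaves this step's barrier about the same.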